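`c1ccc([CH:2]=[N+:6]=[N-:5])cc1.[CH2:3]=[S:8]`

The question is which bonds this step makes and changes, and what stands at its reacting atoms. C2 carries a phenyl group and one hydrogen, and it is the carbon end of a diazo group whose middle atom is N6 and whose terminal atom is N5. C3 carries two hydrogens and is joined by a double bond to S8. On the left stand phenyldiazomethane, `c1ccc([CH:2]=[N+:6]=[N-:5])cc1`, and thioformaldehyde, `[CH2:3]=[S:8]`; on the right stands one ring, `c1ccc([C@H:2]2[N:6]=[N:5][CH2:3][S:8]2)cc1`. The step drawn here, read from left to right, is a 1,3-dipolar cycloaddition of a diazo compound to a thiocarbonyl group. N6 is drawn with a positive and N5 with a negative formal charge, and the product carries neither. On the product side C2-S8 and N5-C3 are new bonds, and no drawn bond is gone. C2-N6 drops to a single bond, and S8-C3 drops to a single bond. The product ring has five atoms, C2, N6, N5, C3 and S8 in that sequence, with a double bond between the two nitrogens. C2 bears the phenyl group, the hydrogen, N6 and S8, four different neighbours, and it is drawn as a stereocentre of one configuration. C3 keeps its two hydrogens and stands between N5 and S8. S8 has a carbon on each side.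

One set of geometries, optimised at B3LYP-D3(BJ)/def2-SVP, serves both levels; the comparison is of electronic energies in the gas phase; by reaction energy is meant the difference between the separate, relaxed molecules of the two sides. At B3LYP-D3(BJ)/def2-SVP this step's reaction energy is -31.5 kcal/mol; at B3LYP-D3(BJ)/def2-TZVP it is -29.9 kcal/mol: a shift of +1.6 kcal/mol. In this class, with 71 steps counted, the same change of level shifts the reaction energy by +3.5 kcal/mol in the median, by +2.7 kcal/mol to +4.6 kcal/mol in eight of ten; this step, one of those counted, lies under that span. With a further step of this class in hand, add 3.5 kcal/mol to its reaction energy at B3LYP-D3(BJ)/def2-SVP to estimate the one at B3LYP-D3(BJ)/def2-TZVP, give or take 1.1 kcal/mol (how far the span above reaches from its median); the margin tells how well the one level can stand in for the other in this class, not how accurate either is. On this step: -31.5 kcal/mol plus 3.5 kcal/mol gives -28.0 kcal/mol, where B3LYP-D3(BJ)/def2-TZVP gives -29.9 kcal/mol, 1.9 kcal/mol away, outside the margin. On the same geometries the more reliable ωB97M-V/def2-TZVP gives this step a reaction energy of -37.9 kcal/mol.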